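Notes to self on `C=[C:4]([C:2](N)=O)/[C:5](O)=[CH:6]\C>>C=[C:4]=[C:5](O)[C@@H:6](C)[C:2](N)=O`. What sits where, read off the drawn reactant `C=[C:4]([C:2](N)=O)/[C:5](O)=[CH:6]\C`: C2 is the carbonyl carbon of a primary amide group, and it hangs on C4. C4 also carries a double bond out to an unlabelled methylene carbon and a single bond to C5. C5 bears the hydroxyl group and is double-bonded to C6, which carries a hydrogen and a methyl group. In the drawn product `C=[C:4]=[C:5](O)[C@@H:6](C)[C:2](N)=O` the amide carbon is attached to C6, which now has four single bonds and is a stereocentre, and C4 sits in the middle of two cumulated double bonds.

What has to change between the two drawings? C2-C6 forms. C2-C4 breaks. C5-C4 rises to a double bond. C5-C6 drops to a single bond. The reacting atoms C2, C4, C5 and C6 make up a ring of four atoms at the transition state, so the amide group is handed from one side of C5 to the other.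

What would one say without numbers? The forecaster reasoned that the reactant keeps its conjugated diene while the product gives that up for a cumulated system, so the product should lie above the reactant. The forecaster concluded that the old bond should be largely gone when the new one is only partly made. The forecaster pictured the amide carbon bridging C4 and C6 at long range, with the forming contact expected to be the longer of the two. The forecaster judged the geometry of such a shift awkward and thought that some polarisation would ease the cost, but it expected a barrier that remains high.

Now the saddle point itself. For the two distances the calculation gives this result: C2-C6 at the transition state, 1.70 Å, and C2-C4, 1.68 Å, are about the same. On the forming contact: the blind forecast of 2.27 Å for C2-C6 at the transition state came out 0.57 Å too long. On the breaking one: the forecast of 2.10 Å for C2-C4 came out 0.42 Å too long.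

How far has each bond come? A word on definitions: by bond order is meant the Wiberg bond order in the IAO basis, by charge the IAO charge, at B3LYP-D3(BJ)/def2-SVP on the data set's geometries. The calculation gives a C2-C6 bond order of 0.72 at the transition state and a C2-C4 bond order of 0.71. In terms of progress, C2-C6 stands at 78% of its change in bond order, and C2-C4 stands at 26% of its change in bond order. On the two changing bonds: the blind forecast that C2-C4 would be further along than C2-C6 at the transition state does not hold: C2-C6 is further along than C2-C4 at the transition state. The carbon framework under the migrating group shows a C5-C4 bond order of 1.21 at the transition state and a C5-C6 bond order of 1.07. Where does the saddle point stand between the two sides? The calculation says that on average the two forming and breaking bonds stand at 52% of their change in bond order, and the saddle point is central.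

Does the migrating carbon carry charge? The calculation finds C2 with a charge of 0.39 e at the transition state, next to C4 with a charge of -0.08 e and C6 with a charge of -0.21 e.

Only now the energies. Convention for these notes: energies are given in electronic energy at B3LYP-D3/TZVP in the gas phase, unless something else is named, and a barrier is counted from the reactant as the data set optimised it on its own. Bond orders and charges are ours, at B3LYP-D3(BJ)/def2-SVP on the geometries of the RGD1 data set; the energies are that set's own, at B3LYP-D3/TZVP; the set assigned the saddle point to this reaction with a trained classifier, and it reports no path followed from it at a DFT level. The calculation gives a barrier in electronic energy at B3LYP-D3/TZVP in the gas phase (above the reactant as the data set optimised it on its own) that comes to 80.3 kcal/mol. On the barrier height: the blind forecast of 41.0 kcal/mol for the barrier in electronic energy at B3LYP-D3/TZVP in the gas phase (above the reactant as the data set optimised it on its own) came out 39.3 kcal/mol too low. For the two sides the calculation gives a reaction energy of 12.5 kcal/mol in electronic energy at B3LYP-D3/TZVP in the gas phase (between the molecules of the two sides, each as the data set optimised it on its own). For the way back it gives a reverse barrier in electronic energy at B3LYP-D3/TZVP in the gas phase (above the product as the data set optimised it on its own) that comes to 67.9 kcal/mol.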